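Look at the reactant first: `C[C:6](CC1CC1)([CH3:2])[N+:3](C)(C)[O-:8]`. C6 is a fully substituted carbon with no hydrogen of its own. It carries a methyl group, a second methyl group labelled C2, a cyclopropylmethyl chain and the nitrogen N3. N3 has two methyl groups of its own and the oxygen O8, and the drawing puts a formal positive charge on N3 and a formal negative charge on O8. The side chain ends in a three-membered carbon ring, and that ring stays intact on the product side. The hydrogen H2 sits on C2, and the path from C2 to O8 runs through C6 and N3.

Now the whole change as drawn: `C[C:6](CC1CC1)([CH3:2])[N+:3](C)(C)[O-:8]>>C[C:6](CC1CC1)=[CH2:2].C[N:3](C)[OH:8]`. As drawn, from left to right, this step is a Cope elimination. One bond forms, H2-O8, and two break, H2-C2 and C6-N3. C2-C6 rises to a double bond. The products are the alkene `C=C(C)CC1CC1` and the neutral `CN(C)O`.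

How high is the saddle point between these two ends? And when a chemist asks for the barrier, which figure is meant, given that one saddle point can be quoted as several numbers?

The level is ωB97M-V/def2-TZVP//B3LYP-D3(BJ)/def2-SVP in the gas phase, the energies are given in electronic energy and a barrier is counted from the reactant at its lowest located minimum, unless something else is named. On that footing the calculation finds a barrier of 26.2 kcal/mol above the reactant at its lowest located minimum, in electronic energy at ωB97M-V/def2-TZVP//B3LYP-D3(BJ)/def2-SVP in the gas phase. Zero-point energy is the next term to bring in, and with it the step carries a barrier of 22.5 kcal/mol above the reactant at its lowest located minimum, in electronic energy with zero-point energy at ωB97M-V/def2-TZVP//B3LYP-D3(BJ)/def2-SVP in the gas phase. Going on to enthalpy, the same saddle point stands at a barrier of 22.4 kcal/mol above the reactant at its lowest located minimum, in enthalpy at ωB97M-V/def2-TZVP//B3LYP-D3(BJ)/def2-SVP in the gas phase. The free energy is the figure many of us reach for, and here it comes out as a barrier of 22.0 kcal/mol above the reactant at its lowest located minimum, in free energy (harmonic, 1 atm) at ωB97M-V/def2-TZVP//B3LYP-D3(BJ)/def2-SVP in the gas phase. The low modes can be handled another way, and that version gives a barrier of 22.2 kcal/mol above the reactant at its lowest located minimum, in free energy (low modes after Grimme, 1 atm) at ωB97M-V/def2-TZVP//B3LYP-D3(BJ)/def2-SVP in the gas phase.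

One choice remains on the list. The standard state is the reference amount a free energy is quoted for, a set pressure for a gas or a set concentration for a dissolved substance. Quoted per concentration, the harmonic treatment gives a barrier of 22.0 kcal/mol above the reactant at its lowest located minimum, in free energy (harmonic, 1 M) at ωB97M-V/def2-TZVP//B3LYP-D3(BJ)/def2-SVP in the gas phase. The treatment with the low modes handled the other way gives a barrier of 22.2 kcal/mol above the reactant at its lowest located minimum, in free energy (low modes after Grimme, 1 M) at ωB97M-V/def2-TZVP//B3LYP-D3(BJ)/def2-SVP in the gas phase.

Where does the step lead in energy? The step has a reaction energy that comes to -2.6 kcal/mol between the minima at the two ends of the path, in electronic energy at ωB97M-V/def2-TZVP//B3LYP-D3(BJ)/def2-SVP in the gas phase. The geometry level gives a reaction energy that comes to -5.0 kcal/mol between the minima at the two ends of the path, in electronic energy at B3LYP-D3(BJ)/def2-SVP in the gas phase.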